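You have one bond to make and two to break in `O=[C:5]([CH:6]=[N+:1]=[N-:7])[CH2:3]Cc1cccc(Cl)c1>>[N:7]#[N:1].O=[C:5]=[CH:6][CH2:3]Cc1cccc(Cl)c1`: C3-C6 is the new one, and C3-C5 and C6-N1 are the ones to go. The step drawn here, read from left to right, is a Wolff rearrangement. What stands on the left of the arrow? A single molecule, the diazo ketone `[N-:7]=[N+:1]=[CH:6][C:5](=O)[CH2:3]Cc1cccc(Cl)c1`. Its carbonyl carbon is C5, and you read the diazo unit as C6, N1 and N7, with a formal plus charge on N1 and a formal minus charge on N7. C6 carries one hydrogen. C3 is a methylene carbon; it carries a second methylene joined to a benzene ring, with a chlorine meta to the chain. And on the right? Two molecules: dinitrogen, `[N:7]#[N:1]`, and the ketene `O=[C:5]=[CH:6][CH2:3]Cc1cccc(Cl)c1`. Which atoms make up the dinitrogen? N1 and N7. N1-N7, drawn as a double bond on the left, is a triple bond on the right, with neither atom charged. Now look at C3: on the left you find it bonded to C5, on the right to C6. C5-C6 rises to a double bond, which gives C5 two double bonds in the ketene, one of them to its oxygen. Both reaction energies are differences between the separate, relaxed molecules of the two sides, product side less reactant side; throughout this class one molecule becomes two; everything here is at B3LYP-D3(BJ)/def2-SVP in the gas phase, the geometries and harmonic frequencies too. The electronic reaction energy of this step, -20.7 kcal/mol, becomes -23.6 kcal/mol with zero-point energy: the correction amounts to -2.9 kcal/mol. Every vibration keeps some energy even at absolute zero, its zero-point energy; where one molecule splits, some of its vibrations turn into translation and rotation of the two parts, which takes from the product side's zero-point energy. Whatever the class, over 8,144 computed steps in which one molecule becomes two, the largest with 24 non-hydrogen atoms, the median correction is -3.8 kcal/mol, four in five from -5.0 kcal/mol to -2.4 kcal/mol; so a step of no known class is estimated by its electronic reaction energy less 3.8 kcal/mol, with 1.4 kcal/mol as the margin. Narrowed to this class (110 counted steps) the median correction is -2.9 kcal/mol and four in five fall between -3.0 kcal/mol and -2.7 kcal/mol; this step lies inside that range. To estimate the reaction energy with zero-point energy of a further step of this class, take 2.9 kcal/mol off its electronic reaction energy and allow 0.2 kcal/mol, that range's farthest reach from its median; it is the correction's spread that the margin measures: how accurate the reaction energy is at this level is another matter. This step by the coarser rule: -24.5 kcal/mol, against -23.6 kcal/mol from the calculation, a gap of 0.9 kcal/mol, inside that rule's margin of 1.4 kcal/mol. With the class's median, -20.7 kcal/mol less 2.9 kcal/mol, the estimate for this step, -23.6 kcal/mol, meets the computed value to the tenth; on this step the class's rule is the closer of the two. This step's electronic reaction energy is better taken from ωB97M-V/def2-TZVP, which on the same geometries gives -31.8 kcal/mol.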